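`C[C:8](CC[C:3](O)([OH:4])[CH3:6])=[O:5]`

The ring of atoms in which the bonds change has six members at the saddle point, C3, O4, H4, O5, C8 and C6, in the reaction `C[C:8](CC[C:3](O)([OH:4])[CH3:6])=[O:5]>>C[C:8](CC[C:3](O)=[O:4])([OH:5])[CH3:6]`. In this step, as in every member of its class, a carbon-carbon bond forms, a hydrogen-oxygen bond forms, a carbon-carbon bond breaks, a hydrogen-oxygen bond breaks, a carbon-oxygen single bond becomes a double bond and a carbon-oxygen double bond becomes a single bond; the members are steps that start from one molecule, all from two public data sets and recomputed here. The sorting looks at the changing bonds and at which of them share an atom, at nothing beyond in the molecule; the members hold up to 10 non-hydrogen atoms. The reactant is an open chain with a ketone at one end and a geminal diol at the other. C8 is the ketone carbon: it carries the double bond to O5 and a methyl group. C3 carries two hydroxyl groups, one of them O4-H4, and the methyl group C6. Two methylene groups link C3 to C8. Between the carbons, C3-C6 breaks and C6-C8 forms. At the hydrogen H4, O4-H4 breaks and O5-H4 forms. C3-O4 rises to a double bond and C8-O5 drops to a single bond. The product is a hydroxy acid: C8 now bears two methyl groups and the hydroxyl group O5-H4, and C3 is the carbon of a carboxylic acid, with its double bond to O4 and one hydroxyl group. The two barriers are taken from the minimum at the reactant end of the path; one level serves throughout, B3LYP-D3(BJ)/def2-SVP in the gas phase, for geometries and harmonic frequencies too; in this class one molecule passes through the saddle point. To the electronic barrier is added the change in zero-point energy, the energy that a molecule's vibrations keep even at absolute zero. In electronic energy the barrier is 56.1 kcal/mol, with zero-point energy 52.0 kcal/mol: this step's correction comes to -4.1 kcal/mol. -3.3 kcal/mol is the median correction over 162 of the class's steps, and -4.6 kcal/mol to -2.2 kcal/mol holds four in five of them; the step told here lies inside that range. On a further step of the class take 3.3 kcal/mol off the electronic barrier and keep a margin of 1.3 kcal/mol: that held in at least four of five counted steps. What the median correction gives here, 52.8 kcal/mol, misses the computed 52.0 kcal/mol by 0.8 kcal/mol: inside the margin.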